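I start with the bonds in the drawn step, `Fc1ccc([N:4]=[N+:2]=[N-:8])cc1.CC(C)[C:3]#[C:7]C>>CC(C)[c:3]1[n:8][n:2][n:4](-c2ccc(F)cc2)[c:7]1C`. I have two bonds to make: N4-C7 and N8-C3. I have none to break. Now I read the atoms. N4, N2 and N8 form the azide chain, with a formal plus charge on N2 and a formal minus charge on N8. N4 carries the fluorinated benzene ring. C3 and C7 are joined by the triple bond. C3 carries the isopropyl group and C7 the methyl group. So the two ends of the chain reach the two ends of the triple bond, and a ring of five atoms closes: N4, N2, N8, C3, C7. As drawn, from left to right, this step is a 1,3-dipolar cycloaddition of an azide to an alkyne.

Now the open questions. How high is the climb to the saddle point? From which starting point do I count it? What happens to the number on the same structures at other levels? What does a surrounding medium do to it?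

I need an energy now, so I fix the terms. Energies are given in electronic energy at ωB97M-V/def2-TZVP//B3LYP-D3(BJ)/def2-SVP in the gas phase and a barrier is counted from the separated molecules, unless something else is named. For this step the calculation finds a barrier that comes to 20.2 kcal/mol above the separated molecules, in electronic energy at ωB97M-V/def2-TZVP//B3LYP-D3(BJ)/def2-SVP in the gas phase.

Next I question the starting point. The two partners can stand apart, or they can form a complex. I take the complex as the other zero. The same saddle point then has a barrier that comes to 25.9 kcal/mol above the complex of the two partners, in electronic energy at ωB97M-V/def2-TZVP//B3LYP-D3(BJ)/def2-SVP in the gas phase. I go to the level of the geometry itself and compare the two zeros there. Counted from the complex of the two partners the barrier in electronic energy at B3LYP-D3(BJ)/def2-SVP in the gas phase is 7.3 kcal/mol higher than counted from the separated molecules. Keep basis-set superposition in mind: with a double-zeta basis, partners that sit close use each other's basis functions, so the complex and the saddle point both come out a few kcal/mol too low relative to the separated molecules.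

I move on to the level of theory. I keep the structures and change only the method for the energy. Level after level on the same structures (the saddle point and the minima on both sides, from B3LYP-D3(BJ)/def2-SVP), the barrier in electronic energy above the separated molecules in the gas phase reads 14.2 kcal/mol at B3LYP-D3(BJ)/def2-SVP, 18.5 kcal/mol at M06-2X/6-31G(d), 19.7 kcal/mol at ωB97X-D/6-311+G(d,p), 22.3 kcal/mol at ωB97X-D/def2-TZVP and 20.2 kcal/mol at ωB97M-V/def2-TZVP. I take each shift in turn, always against the level of the geometry. From B3LYP-D3(BJ)/def2-SVP to M06-2X/6-31G(d)//B3LYP-D3(BJ)/def2-SVP the barrier, counted from the separated molecules, rises by 4.3 kcal/mol; both barriers are in electronic energy in the gas phase. Next, from B3LYP-D3(BJ)/def2-SVP to ωB97X-D/6-311+G(d,p)//B3LYP-D3(BJ)/def2-SVP the barrier, counted from the separated molecules, rises by 5.5 kcal/mol; both barriers are in electronic energy in the gas phase. Then, from B3LYP-D3(BJ)/def2-SVP to ωB97X-D/def2-TZVP//B3LYP-D3(BJ)/def2-SVP the barrier, counted from the separated molecules, rises by 8.1 kcal/mol; both barriers are in electronic energy in the gas phase.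

The surrounding medium comes last. I begin with one continuum: the barrier, counted from the separated molecules, rises by 1.8 kcal/mol on the way from the gas phase into a conductor-like polarizable continuum model of acetonitrile, at B3LYP-D3(BJ)/def2-SVP, in electronic energy. I switch the model and keep the medium: the barrier, counted from the separated molecules, rises by 1.2 kcal/mol on the way from the gas phase into the SMD (solvation model based on density) continuum model of acetonitrile, at B3LYP-D3(BJ)/def2-SVP, in electronic energy. Then I change the medium: the barrier, counted from the separated molecules, rises by 1.1 kcal/mol on the way from the gas phase into a conductor-like polarizable continuum model of toluene, at B3LYP-D3(BJ)/def2-SVP, in electronic energy. I switch the model once more: the barrier, counted from the separated molecules, moves by 0.4 kcal/mol on the way from the gas phase into the SMD (solvation model based on density) continuum model of toluene, at B3LYP-D3(BJ)/def2-SVP, in electronic energy: the two values count as about the same.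

Where does the step lead? It ends at the closed ring. The path has a reaction energy that comes to -61.1 kcal/mol between the minima at the two ends of the path, in electronic energy at B3LYP-D3(BJ)/def2-SVP in the gas phase. The step shows a reaction energy that comes to -64.2 kcal/mol between the minima at the two ends of the path, in electronic energy at ωB97M-V/def2-TZVP//B3LYP-D3(BJ)/def2-SVP in the gas phase.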